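On seeing the structures, the forecaster pictured a diene and an alkene held close by a short linker, and it reasoned that this closeness would drive the reaction. The step as drawn is `C[C:6](=[CH2:8])/[CH:5]=[CH:1]/COC/[CH:3]=[CH:2]/C>>C[C:6]1=[CH:5][C@H:1]2COC[C@@H:3]2[C@@H:2](C)[CH2:8]1`.

As drawn, from left to right, this step is an intramolecular Diels-Alder reaction.

On the left, the four-carbon unit C8, C6, C5, C1 carries a methyl group on C6. Further along the chain, the C2-C3 double bond has a methyl group on C2. A methylene, an oxygen and a methylene link C1 to C3. Two bonds form, C8-C2 and C1-C3. As drawn, C6-C5 rises to a double bond, while C8-C6, C5-C1 and C2-C3 each drop to a single bond. The product is a fused pair of rings: a five-membered ring holding the oxygen and a six-membered ring of carbons. The saddle point in question is trans.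

The forecaster judged the methyl group on C6 to be a mild help, since it would enrich the diene a little from a spot that is not one of the reacting ends. The forecaster reasoned that the alkene partner, with only alkyl groups on it, would bring no strong polarization. The forecaster argued that a linker of three atoms would pay a price to keep the diene in reach on the trans path. It expected a barrier clearly above that of a well-activated reaction between two separate molecules.

The forecaster reasoned that the short chain would pull C1 and C3 together. It also reasoned that these two carbons, each a methine, would let C1-C3 come in close, mistakenly counting them as having no substituent, though each carries a methylene of the linker. The forecaster expected C8-C2 to stay noticeably longer, because the methyl group on C2 would get in the way. The forecaster reasoned that an unactivated partner would give a modest release of energy. It concluded that two partly formed bonds would put the transition state about midway between reactant and product.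

Now the calculation. The path runs in one stage, through a saddle point with a single imaginary frequency of 459i cm-1. As for the energies, energies are given in electronic energy at ωB97M-V/def2-TZVP//B3LYP-D3(BJ)/def2-SVP in the gas phase and a barrier is counted from the reactant at its lowest located minimum, unless something else is named. For the climb to that saddle point, the calculation returns a barrier that comes to 29.8 kcal/mol in electronic energy above the reactant at its lowest located minimum at ωB97M-V/def2-TZVP//B3LYP-D3(BJ)/def2-SVP in the gas phase. The blind forecast of 30.0 kcal/mol for the barrier in electronic energy above the reactant at its lowest located minimum at ωB97M-V/def2-TZVP//B3LYP-D3(BJ)/def2-SVP in the gas phase turned out 0.2 kcal/mol too high, which counts as a hit. Over the whole step, the calculation has a reaction energy of -36.8 kcal/mol in electronic energy between the reactant and the product, each at its lowest located minimum at ωB97M-V/def2-TZVP//B3LYP-D3(BJ)/def2-SVP in the gas phase.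

Next, the bond at the methyl end of the new ring. The optimised structure has C8-C2 measuring 2.33 Å at the transition state. The forecast of 2.38 Å for C8-C2 turned out 0.05 Å too long, which counts as a hit. At the linker end, the same structure has C1-C3 measuring 2.17 Å. The forecast of 2.12 Å for C1-C3 turned out 0.05 Å too short, which counts as a hit. Side by side, C8-C2 at the transition state, 2.33 Å, is longer than C1-C3, 2.17 Å. The finished bonds give the scale, with C8-C2 measuring 1.54 Å at the product end of the path and C1-C3 measuring 1.53 Å.

For the bonding itself, by bond order is meant the Wiberg bond order in the IAO basis, by charge the IAO charge, at B3LYP-D3(BJ)/def2-SVP. The two bonds taking shape appear at the saddle point as C8-C2 with a bond order of 0.34 at the transition state and C1-C3 with a bond order of 0.35. The diene part shows C8-C6 with a bond order of 1.51, C5-C1 with a bond order of 1.48 and C6-C5 with a bond order of 1.34. The alkene part shows C2-C3 with a bond order of 1.49. In the motion across the saddle point, C8-C2 makes up 57% of the stretching of the two forming bonds in the imaginary mode, and C1-C3 makes up 43% of the stretching of the two forming bonds in the imaginary mode. Bond by bond, C8-C2 has made 34% of its change in bond order at the transition state, and C1-C3 has made 36% of its change in bond order. C1-C3 and C8-C2 are about equally far along at the transition state. The two forming bonds have made 35% of their change in bond order on average at the transition state. The blind forecast that the transition state would be central does not hold: the saddle point is early.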